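`CCS(=O)(=O)CC[C@]12CC[C@](c3n[n:1][c:2](-[c:4]4[c:3]([Br:6])ccc[cH:8]4)[n:7]3[CH3:9])(CC1)CC2`

The bond C4-C2 is the part that moves; it joins a benzene ring to a triazole ring in this molecule: `CCS(=O)(=O)CC[C@]12CC[C@](c3n[n:1][c:2](-[c:4]4[c:3]([Br:6])ccc[cH:8]4)[n:7]3[CH3:9])(CC1)CC2`. C4 belongs to the benzene ring, where C3 and C8 flank the axis on one side, and C2 belongs to the triazole ring, where N1 and N7 flank it on the other. The remaining triazole carbon carries a bridged bicyclic cage of saturated carbons, and the far bridgehead of that cage holds an ethylsulfonylethyl chain. Cage and chain sit at the far end of the molecule from the axis. No bond forms or breaks: this is the passage of two joined aromatic rings through one plane. Next to the axis, C3 bears a bromine, C8 bears a hydrogen, N7 bears a methyl group and N1 is bare. The label H8 marks the ring hydrogen and H9 a methyl hydrogen. The energies and coordinates come from a neural network potential, OrbMol v2. As the axis turns, each atom of the benzene pair has to pass one atom of the triazole pair, and the drawing leaves several matters open. Which atom passes which on the way through? How far do the ring planes turn between the ends of the motion? How tightly do the atoms meet on the bromine side and on the methyl side? Do the axis bond and the angle at C4 respond? What does the passage cost, and do its ends lie level? The geometry comes first. At the saddle point C3 faces N1 and C8 faces N7. The angle between the two ring planes is about 70° in the form it leaves, 0° in the transition structure and about 65° in the form it reaches. The torsion C3-C4-C2-N7 is 180° at the saddle point. At the saddle point, where C3 meets N1, Br6···N1 is down to 2.95 Å. Where C8 passes N7, H8···H9 closes to 2.01 Å in the transition state. In the form it leaves C4-C2 is 1.47 Å, at the transition state 1.48 Å, in the form it reaches 1.47 Å. The angle C3-C4-C2 passes from 123° in the form it leaves to 123° in the transition structure and to 122° in the form it reaches. The potential imitates ωB97M-V with def2-TZVPD. The energies come from the same calculation as these geometries. Barriers start from the starting minimum, in gas-phase electronic energy, except where stated. The passage takes a climb of 11.9 kcal/mol in electronic energy to the saddle point and a free energy barrier of 13.2 kcal/mol at 298 K (low modes treated after Grimme). A single initial conformer stands behind the barrier. End minus start comes to 0.3 kcal/mol in electronic energy, and the two count as level. The free energy of the step at 298 K comes to 0.1 kcal/mol. Only this passage was computed, not the one that brings C3 past N7.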